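The question is this: for the step `Cl[C:2]#[N+:3][N-:9]c1ccccc1.FC(F)C[C:4]#[CH:1]>>FC(F)C[c:4]1[n:9](-c2ccccc2)[n:3][c:2](Cl)[cH:1]1`, how high is the barrier, and what does the transition state look like?

The forecaster thought on seeing the structures that the dipole should be a reactive one. The step drawn here, read from left to right, is a 1,3-dipolar cycloaddition of a nitrile imine to an alkyne. Partner A is `Cl[C:2]#[N+:3][N-:9]c1ccccc1`, which bears C2, N3 and N9, and partner B is `[CH:1]#[C:4]CC(F)F`, which bears C1 and C4. Three atoms of the new ring come from partner A and two from partner B. Partner A carries the chlorine on C2 and the phenyl ring on N9, and N3 stands between them with no substituent. In partner B, C1 is the terminal alkyne carbon with its hydrogen, and C4 is the inner alkyne carbon with the chain that ends in two fluorines. Two bonds form, C2-C1 and N9-C4. The product holds a five-membered ring that carries the chlorine, the phenyl ring, the chain and the hydrogen from the terminal alkyne carbon. In that ring N9 is bonded to C4 and N3, and C2 is bonded to N3 and C1.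

The forecaster judged that the chlorine on C2 would not slow the step. It reasoned that the fluorines of the chain on C4 would be too remote to disturb the bonding atoms. The forecaster argued that the pi bonding lost should be paid back by strong incipient bonding and by the stabilisation of the closing ring. The barrier should therefore be low once the partners are aligned. The forecaster reasoned that bonding at the dipole carbon should run ahead, so C2-C1 should be the shorter contact at the transition state and N9-C4 the longer one. It concluded that the large release of energy would place the transition state early, and that both forming bonds would still be long.

How long are the two new contacts at the saddle point? On the carbon side of the ring, the optimised structure has C2-C1 at 2.30 Å at the transition state. The forecast of 2.22 Å for C2-C1 was 0.08 Å too short, which counts as a hit. On the nitrogen side, the same structure has N9-C4 at 2.67 Å. The forecast of 2.45 Å for N9-C4 was 0.22 Å too short. The scale for these two contacts comes from the finished ring, with C2-C1 at 1.41 Å at the product end of the path and N9-C4 at 1.38 Å.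

How much of each bond exists at the saddle point? By bond order is meant the Wiberg bond order in the IAO basis, by charge the IAO charge, at B3LYP-D3(BJ)/def2-SVP. The two new contacts carry a bond order of 0.21 for C2-C1 at the transition state and a bond order of 0.12 for N9-C4. Within the two partners, the saddle point has a bond order of 1.41 for N3-N9, a bond order of 2.01 for C2-N3 and a bond order of 2.66 for C1-C4. Counted along the whole path, C2-C1 stands at 16% of its change in bond order, and N9-C4 stands at 9% of its change in bond order. On average the two forming bonds stand at 13% of their change in bond order. The blind forecast that the transition state would be early holds: the saddle point is early.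

Where does the charge stand? For the chlorine-bearing carbon, the calculation has C2 with a charge of -0.11 e at the reactant end of the path, then C2 with a charge of -0.04 e at the transition state. For the terminal alkyne carbon, it has C1 with a charge of -0.22 e at the reactant end of the path, then C1 with a charge of -0.22 e at the transition state. Between the two molecules, the saddle point has a net charge of -0.01 e on partner A at the transition state and a net charge of 0.01 e on partner B at the transition state.

Now the energies. Unless something else is named, an energy here is an electronic energy at ωB97M-V/def2-TZVP on geometries from B3LYP-D3(BJ)/def2-SVP in the gas phase and a barrier is counted from the separated molecules. Which pairing of frontier orbitals has the narrower gap? Partner A brings the HOMO of partner A at -6.1 eV at B3LYP-D3(BJ)/def2-SVP and the LUMO of partner A at -2.4 eV at B3LYP-D3(BJ)/def2-SVP. Partner B brings the HOMO of partner B at -7.8 eV at B3LYP-D3(BJ)/def2-SVP and the LUMO of partner B at 0.7 eV at B3LYP-D3(BJ)/def2-SVP. The gap from the HOMO of partner A to the LUMO of partner B at B3LYP-D3(BJ)/def2-SVP, 6.8 eV, is larger than the gap from the HOMO of partner B to the LUMO of partner A at B3LYP-D3(BJ)/def2-SVP, 5.4 eV.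

What does it cost to bring each partner to its shape at the saddle point? The electronic distortion energy of partner A at B3LYP-D3(BJ)/def2-SVP in the gas phase, 7.2 kcal/mol, is larger than that of partner B, 3.5 kcal/mol. Against that cost stands an electronic interaction energy of -12.5 kcal/mol between the two distorted partners at the transition state at B3LYP-D3(BJ)/def2-SVP in the gas phase.

The whole step, from the starting molecules to the ring, comes with a -116.5 kcal/mol reaction energy between the separate, relaxed molecules of the two sides, in electronic energy at ωB97M-V/def2-TZVP//B3LYP-D3(BJ)/def2-SVP in the gas phase. The remaining question is the height of the climb itself. The calculation gives a barrier of 3.4 kcal/mol above the separated molecules, in electronic energy at ωB97M-V/def2-TZVP//B3LYP-D3(BJ)/def2-SVP in the gas phase. The blind forecast of 11.0 kcal/mol for the barrier in electronic energy above the separated molecules at ωB97M-V/def2-TZVP//B3LYP-D3(BJ)/def2-SVP in the gas phase was 7.6 kcal/mol too high.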